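`[Pd+:4]<-1<-2(<-[CH2:6]=[CH2:1]1)(<-[P:2](C)(c1c(cccc1)[P:5]2(C)C)C)[c:3]1cc(cc2c1nc(SCCc1ccc([N+]([O-])=O)cc1)[nH]2)Cl`

Pd4 holds C3 of a benzimidazole, the ethene carbons C6 and C1, and the phosphorus atoms P2 and P5. The benzimidazole keeps a hydrogen on one ring nitrogen and carries a chlorine on its benzene half, and the carbon between its nitrogens bears a sulfur. From that sulfur an ethylene link runs to a benzene ring with a nitro group at the para position. That whole arm stays untouched in the drawing, and we set it aside. We write the step on the board: `[Pd+:4]<-1<-2(<-[CH2:6]=[CH2:1]1)(<-[P:2](C)(c1c(cccc1)[P:5]2(C)C)C)[c:3]1cc(cc2c1nc(SCCc1ccc([N+]([O-])=O)cc1)[nH]2)Cl>>[Pd+:4]<-1<-23(<-[c:3]4([cH]2c(cc2c4nc([nH]2)SCCc2ccc([N+]([O-])=O)cc2)Cl)[CH2:1][CH2:6]3)<-[P:2](C)(c2ccccc2[P:5]1(C)C)C`. An arrow shows a ligand atom that lends electrons to the metal, and arrows from neighbouring carbons stand for one side-on hold. The drawing shows an insertion of an alkene into a bond between cationic palladium and an aryl carbon. At the start Pd4 bears bis(dimethylphosphino)benzene. The origin of geometries and energies is the neural network potential OrbMol v2. The complex is a singly charged cation, treated without a counterion. In the drawing C3-C1 forms while Pd4-C1 breaks, Pd4-C3 loosens and C6-C1 drops from a double to a single bond. In the end structure C3 bears C1, C1 bears C6, and C6 sits on Pd4.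

The drawing leaves us some questions. Which atom sits opposite which on Pd4? On Pd4, C3 lies opposite P2 at the start and C6 opposite P5 at the end; rearranged forms were left out. Does the ethene have to turn before C1 meets C3? The alkene starts near the plane of the other ligands, so no turn from an upright form is in the barrier. Where does the aryl ring finish? The ring that moved stays on Pd4 at the end, side-on through C3 and its neighbour.

Now we follow the shape through the three points, beginning with the new link. C3-C1 is 2.02 Å in the transition structure, against 2.72 Å at the start and 1.52 Å at the end. Next we read the carbons on the metal. Pd4-C3 is 2.07 Å at the start and 2.14 Å in the transition state. Pd4-C1 passes from 2.33 Å at the start to 2.32 Å at the saddle point and to 2.71 Å at the end. Pd4-C6 moves from 2.11 Å in the transition structure to 2.06 Å at the end. We check the ethene unit itself. C6-C1 is 1.36 Å at the start, 1.43 Å at the saddle and 1.53 Å at the end. We finish the geometry with the chelate. At the start Pd4-P2 is 2.35 Å, at the transition state 2.28 Å, at the end 2.22 Å. Pd4-P5 is 2.25 Å at the start, 2.29 Å at the saddle and 2.35 Å at the end.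

OrbMol v2 approximates ωB97M-V/def2-TZVPD; a small network taught at that level on similar steps corrected its electronic energies. How steep is the climb, and how far down does the step finish? Barriers are counted from the starting minimum, in gas-phase electronic energy, save where noted. The path crosses a saddle point 9.4 kcal/mol above the start in electronic energy. The barrier rests on a single starting conformer. Counted from the start, the final form is 13.7 kcal/mol lower in electronic energy. Thermal terms stem from the potential without the correction. We then read a barrier of 10.2 kcal/mol in free energy (298 K, one atmosphere, Grimme's treatment of low modes). In free energy at 298 K, end minus start is -12.2 kcal/mol. The final form carries a barrier that comes to 23.1 kcal/mol in electronic energy for the way back.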